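`FC(F)(F)[C:4]#[N+:1][O-:3].CN(C)[C:7]#[C:2]C`

The ring in which the bonds change has five atoms, N1, O3 and C4 from one reactant and C2 and C7 from the other, in the reaction `FC(F)(F)[C:4]#[N+:1][O-:3].CN(C)[C:7]#[C:2]C>>CN(C)[c:7]1[o:3][n:1][c:4](C(F)(F)F)[c:2]1C`. As drawn, from left to right, this step is a 1,3-dipolar cycloaddition of a nitrile oxide to an alkyne. Partner A is `[O-:3][N+:1]#[C:4]C(F)(F)F`, which bears N1, O3 and C4, and partner B is `C[C:2]#[C:7]N(C)C`, which bears C2 and C7.

In partner A the three atoms form a chain, C4 bonded to N1 and N1 bonded to O3, with a formal positive charge on N1 and a formal negative charge on O3. C4 carries the trifluoromethyl group. In partner B, C2 and C7 are the two ends of a triple bond: C2 carries a methyl group and C7 the dimethylamino group. The ends of the chain meet the ends of the triple bond, so a ring closes. Two bonds form, C4-C2 and O3-C7, and the drawing has none that breaks. C4-N1 and C2-C7, both drawn triple, become bonds of the new ring, where O3 is bonded to N1 and C7.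

Several questions stay open. Do the two new bonds grow in step, or does one run ahead? Which partner gives up electrons as the two meet? How high is the barrier, and where does the step end?

The saddle point shows lengths of 2.12 Å for C4-C2 and 3.47 Å for O3-C7 at the transition state, against C4-C2 at 1.42 Å at the product end of the path and O3-C7 at 1.35 Å. For what follows on bonding, bond orders are Wiberg bond orders in the IAO basis and charges are IAO charges, at B3LYP-D3(BJ)/def2-SVP. Which of the new bonds has come further? The bond order of C4-C2 at the transition state, 0.31, is larger than that of O3-C7, 0.07. In the calculation, C4-C2 has made 25% of its change in bond order at the transition state, while O3-C7 has made 6% of its change in bond order. Along the path C4-C2 changes before O3-C7, and the path runs in two stages through a single transition state, with no minimum between them. The optimised structure also has a synchronicity of 0.38 at the transition state.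

What has become of the bonds drawn triple? The saddle point has a bond order of 2.06 for C4-N1 at the transition state and a bond order of 2.32 for C2-C7. Where between reactants and product does this point lie? The two forming bonds have made 15% of their change in bond order on average, and the transition state is early.

Which partner gives electrons? Partner B has given up 0.27 e of charge at the transition state. Before any energy enters, one convention applies: unless the sentence names something else, read every energy as electronic energy at ωB97M-V/def2-TZVP on geometries from B3LYP-D3(BJ)/def2-SVP in the gas phase and every barrier as measured from the complex of the two partners. Of the two pairings of frontier orbitals, the gap from the HOMO of partner B to the LUMO of partner A at B3LYP-D3(BJ)/def2-SVP, 4.3 eV, is smaller than the gap from the HOMO of partner A to the LUMO of partner B at B3LYP-D3(BJ)/def2-SVP, 9.8 eV.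

How high is the climb to the saddle point? The calculation gives a 12.0 kcal/mol barrier in electronic energy above the complex of the two partners at ωB97M-V/def2-TZVP//B3LYP-D3(BJ)/def2-SVP in the gas phase. Where does the step end? The path closes with a reaction energy that comes to -91.0 kcal/mol in electronic energy between the minima at the two ends of the path at ωB97M-V/def2-TZVP//B3LYP-D3(BJ)/def2-SVP in the gas phase.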